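The groups at the reacting atoms can be read straight off the two molecules as drawn: `CC[C:6]#[N+:8][CH2-:9].C[C:1]#[C:2]Br>>CC[C:6]1=[N:8][CH2:9][C:1](C)=[C:2]1Br`. The step drawn here, read from left to right, is a 1,3-dipolar cycloaddition of a nitrile ylide to an alkyne.

The nitrile ylide is a chain of three reacting atoms, C6, N8 and C9. C6 carries an ethyl group and no hydrogen, and a triple bond joins it to N8. N8 carries the formal positive charge and has no group of its own, just its two neighbours in the chain. C9 is a methylene end, with two hydrogens and the formal negative charge. The alkyne has a different group on each end of its triple bond: C1 bears a methyl group and C2 bears a bromine atom. Neither C1 nor C2 carries a hydrogen.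

The two ends of the chain, C6 and C9, are the atoms that meet the alkyne, and the labels say which end goes where. C6, the carbon with the ethyl group, bonds to C2, the carbon with the bromine: C6-C2 is a new bond. C9, the methylene end, bonds to C1, the carbon with the methyl group: C9-C1 is the other new bond. The opposite pairing, C6 with C1 and C9 with C2, is not the one drawn here. Two bonds form and none breaks. C2-C1 drops to a double bond.

The product is a neutral five-membered ring with one nitrogen in it. C6 now bears a double bond to N8 and keeps its ethyl group, and C9 is a methylene between N8 and C1.

B3LYP-D3(BJ)/def2-SVP, gas phase, for energies, geometries and harmonic frequencies alike; in this class two molecules meet at the saddle point, and both barriers count from the separated molecules. Zero-point energy is what a molecule's vibrations keep at absolute zero; a barrier takes in its change from starting point to saddle point. 5.8 kcal/mol in electronic energy, 6.5 kcal/mol with zero-point energy: a correction of +0.7 kcal/mol. 31 reactions of the class are counted: their median correction is +0.7 kcal/mol, and four of five run from +0.4 kcal/mol to +1.1 kcal/mol. Among these reactions a correction of +0.7 kcal/mol brought the electronic barrier to the one with zero-point energy, within a margin of 0.4 kcal/mol, in at least four cases in five. Here: 6.5 kcal/mol by the sum, 6.5 kcal/mol by the calculation: 0.0 kcal/mol apart, inside the margin.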